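Note to self on this one: the two reacting carbons are neighbours, an aldehyde carbon and the methylene carbon bonded to it, and the methylene carbon carries a formyloxy group through its ester oxygen. With labels, the step is `O=CO[CH2:6][CH:3]=O>>[H][H].O=CO[CH:6]=[C:3]=O`. Sorted by what happens to the bonds, this step stands with steps that start from one molecule, from two public data sets, recomputed at one level, in which likewise a hydrogen-hydrogen bond forms, two carbon-hydrogen bonds break and a carbon-carbon single bond becomes a double bond. The class takes in which changing bonds share an atom and leaves out all else in a structure; in size the members go up to 9 non-hydrogen atoms.

Reading the labels: the reactant `O=[CH:3][CH2:6]OC=O` is an aldehyde and a formate ester in one molecule. C3 is the aldehyde carbon, and it bears the carbonyl oxygen, its single hydrogen H3, and C6. C6 is the methylene carbon, and it bears H6, a second hydrogen, the ester oxygen, and C3. One molecule stands on the left and two stand on the right: dihydrogen `[H][H]` and the ketene `O=[C:3]=[CH:6]OC=O`. Each of the two neighbouring carbons gives up one hydrogen. C3-H3 breaks, C6-H6 breaks, and H3-H6 forms, which makes the dihydrogen. At the saddle point the reacting atoms form a ring of four atoms: C3, C6, H6 and H3. What is new in the ketene is the carbon-carbon link: C3-C6 rises to a double bond, C3 now bears the carbonyl oxygen and no hydrogen, and C6 bears the ester oxygen and one hydrogen.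

The two barriers are taken from the minimum at the reactant end of the path; one level serves throughout, B3LYP-D3(BJ)/def2-SVP, for geometries and harmonic frequencies too; free energies are for an ideal gas at 1 atm, 298.15 K; in this class one molecule passes through the saddle point. Three terms lead from the electronic barrier to the free energy of activation: zero-point energy, thermal enthalpy, and minus the temperature times the entropy, each as a change. In free energy the barrier of this step reads 73.6 kcal/mol, in electronic energy 79.5 kcal/mol: they differ by the correction, -5.9 kcal/mol. -6.6 kcal/mol is the median correction over 87 of the class's steps, and -7.8 kcal/mol to -5.6 kcal/mol holds four in five of them; the step told here lies inside that range. With 6.6 kcal/mol taken off, the electronic barrier met the barrier in free energy within 1.2 kcal/mol in at least four of five counted steps; the same serves for a further step of the class. What the median correction gives here, 72.9 kcal/mol, misses the computed 73.6 kcal/mol by 0.7 kcal/mol: inside the margin.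

How often such an estimate holds was counted on some computed cases of the class; for further cases it may hold less often.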